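I take the step as drawn: `O=[C:3]=[CH:7]/[CH:1]=[C:4](/c1cc(F)cc(F)c1)[CH:5]=[CH2:9]>>O=[C:3]1[CH2:9][CH:5]=[C:4](c2cc(F)cc(F)c2)[CH:1]=[CH:7]1`. One bond has to form: C3-C9. Nothing breaks. C3-C7 drops to a single bond, and so do C1-C4 and C5-C9. C7-C1 rises to a double bond, and C4-C5 does the same. As drawn, from left to right, this step is a six-electron ring closure of a dienylketene to a cyclohexa-2,4-dienone.

Now I look at the neighbours. C3 is the ketene carbon, with the oxygen on it. C9 is the methylene end of the vinyl arm. C4 carries the phenyl ring with its two fluorines, and that ring sits on neither end of the new bond. The product is a six-membered ring.

So I have my questions. How long is the new bond at the saddle point? How far has it come? Where do the five other bonds stand? I take the distance next. The calculation finds a C3-C9 distance of 2.20 Å at the transition state. The path ends with a C3-C9 distance of 1.53 Å at the product end of the path.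

I move on to bond orders. Bond orders are Wiberg bond orders in the IAO basis and charges are IAO charges, at B3LYP-D3(BJ)/def2-SVP. For the new bond I read a bond order of 0.28 for C3-C9 at the transition state. C3-C9 has covered 28% of the way to its product bond order. The three drawn double bonds show a bond order of 1.43 for C3-C7, a bond order of 1.48 for C1-C4 and a bond order of 1.61 for C5-C9. The two bonds bound for double-bond status show a bond order of 1.31 for C7-C1 and a bond order of 1.21 for C4-C5.

Which end takes up charge as the two carbons approach? For the ketene carbon I find C3 with a charge of 0.45 e at the reactant end of the path and C3 with a charge of 0.40 e at the transition state. For the methylene end I find C9 with a charge of -0.28 e at the reactant end of the path and C9 with a charge of -0.32 e at the transition state.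

Where does the saddle point lie between the two ends? The saddle point is early. Does the path break into separate events? Along the path the bonds change in one stage.

How high is the climb? Barriers are counted from the minimum at the reactant end of the path; unless something else is named they are given in electronic energy, in the gas phase, at ωB97M-V/def2-TZVP//B3LYP-D3(BJ)/def2-SVP. The calculation gives a barrier of 10.7 kcal/mol in electronic energy above the minimum at the reactant end of the path at ωB97M-V/def2-TZVP//B3LYP-D3(BJ)/def2-SVP in the gas phase. And where does the step end? I close with a reaction energy in electronic energy between the minima at the two ends of the path at ωB97M-V/def2-TZVP//B3LYP-D3(BJ)/def2-SVP in the gas phase that comes to -28.5 kcal/mol.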